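Question: when `C=C/C=C/Br` adds to `O=C1C=CC(=O)N1`, how high are the endo and exo barriers, and what sets the two transition states apart?

Begin with the groups on the reacting atoms. In the diene `Br/[CH:1]=[CH:4]/[CH:9]=[CH2:5]` the two ends are C1 and C5: C1 carries the bromine and one hydrogen, while C5 is a methylene end. The inner carbons C4 and C9 carry one hydrogen each. In the dienophile `O=C1NC(=O)[CH:3]=[CH:6]1` the reacting carbons are C3 and C6, joined by a double bond. Each of them carries one hydrogen and stands next to a carbonyl group, and the two carbonyl groups are linked through a nitrogen into a ring.

The reaction as drawn is `Br/[CH:1]=[CH:4]/[CH:9]=[CH2:5].O=C1NC(=O)[CH:3]=[CH:6]1>>O=C1NC(=O)[C@@H:3]2[C@H:1](Br)[CH:4]=[CH:9][CH2:5][C@H:6]12`. Two bonds form, C5-C6 and C1-C3, and the reacting atoms make a ring of six atoms at the transition state. C4-C1 drops to a single bond, C5-C9 drops to a single bond, C6-C3 drops to a single bond, and C9-C4 rises to a double bond. The bromine stays on C1, which is now bonded to C3.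

Both paths make these same bonds, and they go by two names. On the endo path the rest of the dienophile's ring, the ring that holds C6 and C3, points towards the inner carbons C9 and C4; on the exo path it points away from them. The endo path ends in `O=C1NC(=O)[C@H:6]2[CH2:5][CH:9]=[CH:4][C@@H:1](Br)[C@@H:3]12` and the exo path in `O=C1NC(=O)[C@H:6]2[CH2:5][CH:9]=[CH:4][C@H:1](Br)[C@@H:3]12`, two products that differ in the configuration at C1.

From the structures alone one would expect the carbonyl groups to matter in the endo arrangement. The forecaster reasoned that they would lie over the diene and make contacts that the exo arrangement would lose. The forecaster thought that the bromine on C1 would slightly erode this endo preference but would be unable to overturn it. The forecaster expected that the endo path would have the lower barrier, and that the margin would be somewhat smaller than for a plain diene.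

What follows is electronic energy at ωB97M-V/def2-TZVP on geometries from B3LYP-D3(BJ)/def2-SVP in the gas phase, with each barrier counted from the separated molecules, wherever nothing else is named. The blind forecast that the endo path would have the lower barrier holds: the barrier in electronic energy above the separated molecules at ωB97M-V/def2-TZVP//B3LYP-D3(BJ)/def2-SVP in the gas phase on the endo path, 13.6 kcal/mol, is lower than that on the exo path, 16.4 kcal/mol. On the size of the gap, the blind forecast of 1.5 kcal/mol for the gap by which the endo path would lie below the other, both barriers taken in electronic energy above the separated molecules at ωB97M-V/def2-TZVP//B3LYP-D3(BJ)/def2-SVP in the gas phase, came out 1.3 kcal/mol too small, which counts as a hit.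

Now to the transition states, where the two new bonds can be compared on each path. On the endo path, C5-C6 at the endo transition state, 2.18 Å, is shorter than C1-C3, 2.35 Å. On the exo path, C1-C3 at the exo transition state, 2.35 Å, is longer than C5-C6, 2.19 Å. How far the bonds have come is a matter of bond orders and charges, and here by bond order is meant the Wiberg bond order in the IAO basis, by charge the IAO charge, at B3LYP-D3(BJ)/def2-SVP. The transition state is early in both paths. The two paths are about the same in the C5-C6 distance, the C1-C3 distance, the charge on C5, the charge on C1, the charge on C6 and the charge on C3, all at the transition state.

With both transition states described, the question of the two barriers can be closed. The endo path is favoured over the exo path, of the paths computed. Side by side, the barrier in electronic energy above the separated molecules at ωB97M-V/def2-TZVP//B3LYP-D3(BJ)/def2-SVP in the gas phase of the endo path lies 2.8 kcal/mol below that of the exo path. For a second pair of barriers at the same saddle points, the barrier in electronic energy above the separated molecules at B3LYP-D3(BJ)/def2-SVP in the gas phase on the endo path, 6.7 kcal/mol, is lower than that on the exo path, 9.5 kcal/mol. For the products of the two paths, the reaction energy in electronic energy between the separate, relaxed molecules of the two sides at ωB97M-V/def2-TZVP//B3LYP-D3(BJ)/def2-SVP in the gas phase on the exo path, -51.2 kcal/mol, is lower than that on the endo path, -45.9 kcal/mol.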